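Notes to self on this one. The bonds to make in `COC(=O)C[C:7]#[N+:2][S-:1].C/[CH:4]=[CH:3]/C=O>>COC(=O)C[C:7]1=[N:2][S:1][C@@H:4](C)[C@@H:3]1C=O` are C7-C3 and S1-C4. C7-N2 drops to a double bond and C3-C4 drops to a single bond. The step drawn here, read from left to right, is a 1,3-dipolar cycloaddition of a nitrile sulfide to an alkene.

Now the partners, read straight off the drawings. In `COC(=O)C[C:7]#[N+:2][S-:1]`, C7 is triply bonded to N2, N2 carries the formal plus charge and S1 at the end of the chain carries the formal minus charge. C7 also bears a methylene group, and that leads on to the methyl ester. So the three atoms C7, N2 and S1 form a linear-drawn chain with N2 in the middle. In `C/[CH:4]=[CH:3]/C=O`, C3 and C4 are the two alkene carbons. C3 bears the aldehyde group and C4 bears the methyl group, and the alkene is drawn trans.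

Matching up the ends: C7 goes to C3, the carbon with the aldehyde group, and S1 goes to C4, the carbon with the methyl group. N2 takes on no new partner. The ester and the aldehyde group stay as drawn on both sides. The product is `COC(=O)C[C:7]1=[N:2][S:1][C@@H:4](C)[C@@H:3]1C=O`. It holds a five-membered ring. Going round it: S1, N2, C7, C3, C4. The formal charges of the left side are gone in this drawing, and both C3 and C4 are drawn with a defined configuration.

Conventions for these notes. What follows is electronic energy at B3LYP-D3(BJ)/def2-SVP in the gas phase wherever nothing else is named, with each barrier counted from the complex of the two partners. Also, bond orders are Wiberg bond orders in the IAO basis and charges are IAO charges.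

On to the path, with an eye on C7-C3 and S1-C4: at 25% of the stretch of the path in which the bonds change the electronic energy at B3LYP-D3(BJ)/def2-SVP in the gas phase is 9.0 kcal/mol above the complex of the two partners, with C7-C3 at 2.51 Å (bond order 0.10), S1-C4 at 2.71 Å (0.19).

How high is the top of the climb? The calculation gives an 11.3 kcal/mol barrier in electronic energy above the complex of the two partners at B3LYP-D3(BJ)/def2-SVP in the gas phase. Right beside it stands a 13.3 kcal/mol barrier in electronic energy above the complex of the two partners at ωB97M-V/def2-TZVP//B3LYP-D3(BJ)/def2-SVP in the gas phase.

Where does the transition state lie? The transition state comes at 42% of the stretch of the path in which the bonds change. Judged by how far the bond changes have come, the transition state is early.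

How many stages does the path have? The path has a single stage.

Do the two new bonds change together or one after the other? C7-C3 is half changed at 58% of the stretch of the path in which the bonds change, and S1-C4 is half changed at 53% of that stretch.

Then back to C7-C3 and S1-C4 once more: at 98% of the stretch of the path in which the bonds change the electronic energy at B3LYP-D3(BJ)/def2-SVP in the gas phase is 21.0 kcal/mol below the complex of the two partners, with C7-C3 at 1.58 Å (bond order 0.92), S1-C4 at 2.06 Å (0.87). At 98% of that stretch the path is not yet at its end: the energy there lies 7.8 kcal/mol above the minimum at the product end of the path. Overall the step has a -28.8 kcal/mol reaction energy in electronic energy between the minima at the two ends of the path at B3LYP-D3(BJ)/def2-SVP in the gas phase. For steps of this kind the more reliable ωB97M-V/def2-TZVP puts the reaction energy about 10 kcal/mol lower than B3LYP-D3(BJ)/def2-SVP does, which would make it about -39 kcal/mol for this step.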